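How much of the new ring bond exists by the time this chain crosses its saddle point? We write the step on the board: `CC[C:1]#[N+:7][N-:5]/[CH:3]=[CH:2]/C>>CC[C:1]1=[N:7][N:5]=[CH:3][C@H:2]1C`. The step drawn here, read from left to right, is a 1,5-electrocyclisation of an N-vinyl nitrile imine.

Let us read the left side slowly. C1 carries the ethyl group and sits in a triple bond to N7, which has the formal positive charge. N5 has the formal negative charge, and it is joined to N7 on one side and to C3 on the other. C3 is double-bonded to C2, and C2 carries the methyl group. On the right side the chain has closed into a five-membered ring. One bond forms, C1-C2, joining the two ends of the chain. The drawing rearranges the bonds between those ends as well: N5-C3 rises to a double bond, C3-C2 drops to a single bond, and C1-N7 goes from triple to double.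

So we have some questions for the board. How long is the forming bond at the saddle point? How far have the chain bonds moved by then? Does charge shift on either carbon end?

The optimised saddle point has C1-C2 measuring 2.40 Å at the transition state, against C1-C2 measuring 1.51 Å at the product end of the path. By bond order is meant the Wiberg bond order in the IAO basis, by charge the IAO charge, at B3LYP-D3(BJ)/def2-SVP. C1-C2 has covered 26% of the way to its product bond order at the transition state, with a C1-C2 bond order of 0.32. The chain linking the two ends carries an N5-C3 bond order of 1.37, a C3-C2 bond order of 1.52 and a C1-N7 bond order of 2.02. The link between the two nitrogens, drawn single on both sides, carries an N5-N7 bond order of 1.33.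

Now the charges on the two carbon ends. At the ethyl-bearing end we find C1 with a charge of -0.02 e at the reactant end of the path and C1 with a charge of 0.04 e at the transition state. The methyl-bearing end has C2 with a charge of -0.19 e at the reactant end of the path and C2 with a charge of -0.19 e at the transition state.

Where does the saddle point lie between reactant and product? The transition state is early. Along the path the bonds change in one stage.

How high is the climb, and where does it end? The level is PBE0-D3(BJ)/def2-SVP//B3LYP-D3(BJ)/def2-SVP in the gas phase, the energies are given in electronic energy and a barrier is counted from the reactant at its lowest located minimum, unless something else is named. The climb comes out as a 17.5 kcal/mol barrier in electronic energy above the reactant at its lowest located minimum at PBE0-D3(BJ)/def2-SVP//B3LYP-D3(BJ)/def2-SVP in the gas phase. The step closes with a -41.0 kcal/mol reaction energy in electronic energy between the reactant and the product, each at its lowest located minimum at PBE0-D3(BJ)/def2-SVP//B3LYP-D3(BJ)/def2-SVP in the gas phase. PBE0-D3(BJ)/def2-SVP puts this step's reaction energy too high: on the same geometries ωB97M-V/def2-TZVP gives -48.6 kcal/mol.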